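Student: How do I estimate, from the drawings alone, what this four-atom exchange costs and which new bond has come further at the saddle point?

Here is the problem as it is set. The reaction is `C[N:7]=[O:8].[H]/N=[CH:9]/[O:2]C>>[H]/N=[CH:9]/[O:8][N:7](C)[O:2]C`. Unless something else is named, an energy here is an electronic energy at B3LYP-D3/TZVP in the gas phase, and a barrier is counted from the separate reactants, each as the data set optimised it on its own. The energies are the RGD1 data set's own, at B3LYP-D3/TZVP; the set assigned the saddle point to this reaction with a trained classifier and reports no path followed from it at a DFT level; bond orders and charges are ours, at B3LYP-D3(BJ)/def2-SVP on the data set's geometries. How high is the barrier, and which of the two new bonds, O2-N7 or C9-O8, is further along at the transition state?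

Let us read the drawings. One reactant, `C[N:7]=[O:8]`, is a methyl group on a nitrogen that is doubly bonded to oxygen. The other reactant, `[H]/N=[CH:9]/[O:2]C`, has a carbon that is doubly bonded to a nitrogen and singly bonded to a methoxy oxygen. In the product, `[H]/N=[CH:9]/[O:8][N:7](C)[O:2]C`, the nitrogen N7 holds the methyl group and two oxygens. Setting the two sides next to each other gives the list of changes. O2-N7 forms. C9-O8 forms. C9-O2 breaks. N7-O8 drops to a single bond. The four reacting atoms sit in a ring of four atoms at the transition state, and the product side is one molecule.

What would one expect for the height? The forecaster reasoned that trading a single bond across a polar double bond in so small a ring should be costly. It reasoned that overlap would be poor and that the double bond of the nitroso group would have to be given up. The forecaster thought that the imine nitrogen on the carbon should help somewhat by steadying positive charge there. The forecaster judged that the product should be no better bound than the reactants, so that no pull from the reaction energy could be expected.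

For the climb the calculation gives a barrier of 63.1 kcal/mol in electronic energy at B3LYP-D3/TZVP in the gas phase (above the separate reactants, each as the data set optimised it on its own). On the height: the blind forecast of 40.0 kcal/mol for the barrier in electronic energy at B3LYP-D3/TZVP in the gas phase (above the separate reactants, each as the data set optimised it on its own) came out 23.1 kcal/mol too low. For the balance of the two sides the calculation gives a reaction energy of 4.2 kcal/mol in electronic energy at B3LYP-D3/TZVP in the gas phase (between the molecules of the two sides, each as the data set optimised it on its own). The way back then has a 58.9 kcal/mol reverse barrier in electronic energy at B3LYP-D3/TZVP in the gas phase (above the product as the data set optimised it on its own).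

Now the two new bonds. The forecaster expected both to be still long at the saddle point. It reasoned that the carbon-oxygen bond should be the stronger of the two new bonds and so should be the closer contact. The forecaster thought that the oxygen-nitrogen bond would be held back by a nitrogen still partly doubly bonded to its own oxygen.

At the saddle point the calculation finds lengths of 1.65 Å for O2-N7 and 1.81 Å for C9-O8 and 1.72 Å for C9-O2 at the transition state. On the oxygen-nitrogen distance: the forecast of 1.95 Å for O2-N7 came out 0.30 Å too long. On the carbon-oxygen distance: the forecast of 1.85 Å for C9-O8 came out 0.04 Å too long, which counts as a hit. But the guess that the carbon-oxygen bond would be the closer contact did not hold.

Distances to different elements are awkward to set against each other, and bond orders serve here. A word on what they mean: charges are IAO charges and bond orders are Wiberg bond orders in the IAO basis, at B3LYP-D3(BJ)/def2-SVP on the data set's geometries. By that count, the bond order of O2-N7 at the transition state, 0.67, is larger than that of C9-O8, 0.45. On how far each has come: O2-N7 has made 69% of its change in bond order at the transition state, and C9-O8 has made 43% of its change in bond order. For the breaking bond, C9-O2 has made 51% of its change in bond order. The former double bond of the nitroso group shows a bond order of 1.19 for N7-O8. On the second thing asked: at the transition state, C9-O8 is less advanced than O2-N7. So the guess that the oxygen-nitrogen bond would be held back was a miss.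

Answer: a barrier of 63.1 kcal/mol in electronic energy at B3LYP-D3/TZVP in the gas phase (above the separate reactants, each as the data set optimised it on its own); O2-N7 further along than C9-O8 at the transition state.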